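`Fc1ccc([C:7]#[N+:2][O-:5])cc1.c1cncc([CH:6]=[CH2:3])c1`

One position changes in this series: the group on C7, the carbon end of the nitrile oxide. Four groups are tried there, 4-fluorophenyl, 4-cyanophenyl, methyl and 4-chlorophenyl, and the partner stays `C=Cc1cccnc1` every time, a pyridine ring carrying a vinyl group.

Take the 4-fluorophenyl case as the working drawing: `Fc1ccc([C:7]#[N+:2][O-:5])cc1.c1cncc([CH:6]=[CH2:3])c1>>Fc1ccc([C:7]2=[N:2][O:5][CH2:3][C@H:6]2c2cccnc2)cc1`. On the partner, C6 is the vinyl carbon bonded to the pyridine ring and C3 is the methylene end. Two bonds form, C7-C6 and O5-C3, and the atoms C7, N2, O5, C3 and C6 close into one ring. C7-N2 drops to a double bond and C6-C3 drops to a single bond. All four members go through these same changes, and in each of them the reacting atoms form a ring of five atoms at the transition state.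

What differs sits right on a reacting atom. `[O-:5][N+:2]#[C:7]c1ccc(Cl)cc1`, `[O-:5][N+:2]#[C:7]c1ccc(F)cc1` and `N#Cc1ccc([C:7]#[N+:2][O-:5])cc1` all put a benzene ring on C7, with chlorine, fluorine or a cyano group on the ring carbon opposite the one bonded to C7. `C[C:7]#[N+:2][O-:5]` puts a plain methyl group on C7 and has no ring there. As drawn, then, the series falls into two groups: three members with a benzene ring at C7, and one with methyl.

Three questions are worth asking before planning anything around this chemistry. How high is the barrier for each group on C7? Does the swap from a benzene ring to methyl show up in it? And what else shifts from member to member?

A word on the energies: the level is ωB97M-V/def2-TZVP//B3LYP-D3(BJ)/def2-SVP in the gas phase and the energies are given in electronic energy, unless something else is named; a barrier is counted from the separated molecules. Start with two of the ring members, the ones with fluorine and cyano: the barrier in electronic energy above the separated molecules at ωB97M-V/def2-TZVP//B3LYP-D3(BJ)/def2-SVP in the gas phase for the 4-fluorophenyl member, 11.7 kcal/mol, and that for the 4-cyanophenyl member, 11.5 kcal/mol, are about the same. Now put the chlorine ring beside the methyl group: the barrier in electronic energy above the separated molecules at ωB97M-V/def2-TZVP//B3LYP-D3(BJ)/def2-SVP in the gas phase for the 4-chlorophenyl member, 11.4 kcal/mol, is lower than that for the methyl member, 12.6 kcal/mol. Across the four groups on C7, the calculation finds a range of 1.2 kcal/mol between the lowest and the highest value of the barrier in electronic energy above the separated molecules at ωB97M-V/def2-TZVP//B3LYP-D3(BJ)/def2-SVP in the gas phase in the series.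

Now the energy of the whole step, from the two starting molecules to the closed ring. What does each group on C7 give here? In rising order of the reaction energy in electronic energy between the separate, relaxed molecules of the two sides at ωB97M-V/def2-TZVP//B3LYP-D3(BJ)/def2-SVP in the gas phase: the 4-cyanophenyl member, -49.6 kcal/mol, and the 4-chlorophenyl member, -48.8 kcal/mol, and the 4-fluorophenyl member, -48.7 kcal/mol, about the same; the methyl member, -47.1 kcal/mol.

Next comes the transition state itself. The charges are IAO charges and the bond orders are of Wiberg's kind, in the IAO basis, at B3LYP-D3(BJ)/def2-SVP. The transition state is early in all four members.

Which of the two new bonds has come further, C7-C6 or O5-C3? C7-C6 has covered 31% of the way to its product bond order at the transition state of the methyl member, and O5-C3 has covered 29% of the way to its product bond order. C7-C6 and O5-C3 are about equally far along at the transition state of the methyl member. Among the ring members, C7-C6 has covered 31% of the way to its product bond order at the transition state of the 4-fluorophenyl member, and O5-C3 has covered 32% of the way to its product bond order. Moving to the chlorine ring, C7-C6 has covered 30% of the way to its product bond order at the transition state of the 4-chlorophenyl member, and O5-C3 has covered 32% of the way to its product bond order. For the cyano ring, C7-C6 has covered 30% of the way to its product bond order at the transition state of the 4-cyanophenyl member, and O5-C3 has covered 32% of the way to its product bond order. At the transition state of the 4-cyanophenyl member, O5-C3 and C7-C6 are about equally far along.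

C7-C6 is the new bond that starts at the carbon bearing the varied group. How long is it at the transition state? The optimised structures have C7-C6 at 2.20 Å at the transition state of the 4-fluorophenyl member and C7-C6 at 2.22 Å at the transition state of the 4-cyanophenyl member. Beside those stand C7-C6 at 2.21 Å at the transition state of the 4-chlorophenyl member and C7-C6 at 2.21 Å at the transition state of the methyl member.

What charge does C7 carry at that point, with each group attached? The calculation has a charge of 0.05 e on C7 at the transition state of the methyl member and a charge of 0.04 e on C7 at the transition state of the 4-chlorophenyl member. The two remaining rings come with a charge of 0.03 e on C7 at the transition state of the 4-fluorophenyl member and a charge of 0.03 e on C7 at the transition state of the 4-cyanophenyl member.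

O5 stands two bonds away from C7, through N2, and it is the atom that bonds to C3. What charge does it carry across the series? The computed structures have a charge of -0.32 e on O5 at the transition state of the methyl member and a charge of -0.31 e on O5 at the transition state of the 4-fluorophenyl member. The chlorine and cyano rings close the list with a charge of -0.31 e on O5 at the transition state of the 4-chlorophenyl member and a charge of -0.30 e on O5 at the transition state of the 4-cyanophenyl member.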